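How high is the barrier of this step, when one saddle point seems to carry several different numbers?

Let us begin with the structures: `S(c1ccccc1)c1[c:9]([O-:6])cc(oc1=O)-c1ccccc1.C=C[CH2:5][Br:1]>>c1ccc(cc1)Sc1[c:9](cc(-c2ccccc2)oc1=O)[O:6][CH2:5]C=C.[Br-:1]`. On the left, O6 carries the negative charge and sits on C9, a carbon of a six-membered ring that also holds a ring oxygen, a carbonyl group and a phenyl group. One ring neighbour of C9 bears a sulfur with a second phenyl group on it; the other neighbour bears only hydrogen. In the other partner, C5 is a methylene carbon that holds Br1 and stands next to a vinyl group. The bond O6-C5 forms and C5-Br1 breaks, and the right side shows the bromide anion.

That leaves three questions open. How high is the saddle point? What becomes of that number when the kind of energy changes? And from where is it counted?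

The step is a halide displacement at carbon by an aryloxide.

To fix our terms, the zero is the separated molecules, with gas-phase electronic energy, except where stated. OrbMol v2 (a neural network potential) yielded both energies and geometries.

The calculation gives the step a 7.1 kcal/mol barrier above the separate molecules, in electronic energy. The path was followed from one starting conformer.

Now we change the kind of energy and turn to free energy, with its low modes handled after Grimme. That treatment places each vibration between an oscillator and a free rotor, and the softer the vibration, the closer to the rotor. The same saddle point now carries a 21.2 kcal/mol barrier above the isolated molecules, in free energy (298 K, 1 atm, low modes after Grimme). On the scale of free energy, the barrier counted from the separate molecules is 14.1 kcal/mol above its value in electronic energy.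

So to the last question: is the barrier counted from the two molecules apart, or from the minimum that the two partners form together? The saddle point also carries a 19.0 kcal/mol barrier above the complex of both partners, in electronic energy. From the complex of both partners the electronic barrier is 11.9 kcal/mol higher than from the separate molecules. The calculation also assigns it a 20.1 kcal/mol barrier above the partners' complex, in free energy. The potential was built to copy ωB97M-V/def2-TZVPD.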